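Let me begin with what the forecaster could see, and what it could not. The forecaster could see the structures, the bonds that change, the level and the medium, but it could see no number from the calculation. You get the same view, so start with the reaction as drawn: `C[CH:8]([CH3:4])[S@@:1](C)=[N:6]C(=O)C1CC1>>C[CH:8]=[CH2:4].C[S:1][NH:6]C(=O)C1CC1`. Read the left side. S1 carries a methyl group, a double bond to N6 and the isopropyl group through C8, and N6 carries an acyl group with a cyclopropane ring. What has to change? The H4-N6 bond forms, H4-C4 breaks, C8-S1 breaks, S1-N6 drops to a single bond, and C4-C8 rises to a double bond. As drawn, from left to right, this step is a syn elimination of a sulfilimine over five centres, the nitrogen taking the beta hydrogen, giving an alkene and a sulfenamide.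

What would you reason from the structures alone? The forecaster pictured N6 as an internal base that would pull H4 off C4 as C8-S1 stretched. The acyl group on N6 should weaken that base and should raise the barrier somewhat. The forecaster reasoned that this nitrogen would still be a better base than a sulfoxide oxygen, and that the step should be easier than the sulfoxide elimination. The forecaster mistakenly argued that the alkene would gain no extra stabilization from substitution, though propene is in fact modestly stabilized by its methyl group. It reasoned that the secondary carbon C8 should help carry the partial positive character that would develop there. From these points the forecaster inferred one figure for the barrier.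

And the lengths? The forecaster assumed that a long and soft carbon-sulfur bond would stretch a good deal at the saddle point. The cleavage should be advanced by the time the hydrogen stood midway in its transfer. H4-C4 was expected to be partly broken at that point. Bond breaking and hydrogen transfer were expected to run together with neither near completion, so the transition state should sit in the middle of the path.

Now open the calculation. The level is B3LYP-D3(BJ)/def2-TZVP//B3LYP-D3(BJ)/def2-SVP in the gas phase, the energies are given in enthalpy and a barrier is counted from the minimum at the reactant end of the path, unless something else is named. How high is the climb? On the geometries optimised at B3LYP-D3(BJ)/def2-SVP, the saddle point's and those of the minima on both sides, the barrier in enthalpy above the minimum at the reactant end of the path in the gas phase comes to 18.3 kcal/mol at B3LYP-D3(BJ)/def2-SVP, 21.2 kcal/mol at B3LYP/6-31G(d), 25.2 kcal/mol at M06-2X/6-311+G(d,p), 25.0 kcal/mol at PBE0-D3(BJ)/def2-TZVP and 22.7 kcal/mol at B3LYP-D3(BJ)/def2-TZVP. The blind forecast of 27.0 kcal/mol for the barrier in enthalpy above the minimum at the reactant end of the path at B3LYP-D3(BJ)/def2-TZVP//B3LYP-D3(BJ)/def2-SVP in the gas phase turned out 4.3 kcal/mol too high. Where does the path end? The step carries a -5.0 kcal/mol reaction energy at B3LYP-D3(BJ)/def2-TZVP//B3LYP-D3(BJ)/def2-SVP in the gas phase, in enthalpy, between the minima at the two ends of the path.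

Now go to the saddle point, which carries a single imaginary frequency of 822i cm-1. What moves in that mode? H4-N6 makes up 56% of the stretching of the three forming and breaking bonds in the imaginary mode, H4-C4 makes up 43% of the stretching of the three forming and breaking bonds in the imaginary mode, and C8-S1 makes up 1% of the stretching of the three forming and breaking bonds in the imaginary mode.

Which distance do you check next? Take the bond to C4. The optimised structures have H4-C4 measuring 1.10 Å at the reactant end of the path and H4-C4 measuring 1.28 Å at the transition state. The forecast of 1.40 Å for H4-C4 turned out 0.12 Å too long. Now the carbon-sulfur bond, where the calculation has C8-S1 measuring 1.85 Å at the reactant end of the path and C8-S1 measuring 2.42 Å at the transition state. The forecast of 2.35 Å for C8-S1 turned out 0.07 Å too short, which counts as a hit. The forming bond stands with H4-N6 measuring 1.43 Å, and the path ends with H4-N6 measuring 1.02 Å at the product end of the path.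

How far have the bonds come? For that you need bond orders, and the bond orders are of Wiberg's kind, in the IAO basis and the charges are IAO charges, at B3LYP-D3(BJ)/def2-SVP. The saddle point has an H4-N6 bond order of 0.35 at the transition state, an H4-C4 bond order of 0.55 and a C8-S1 bond order of 0.43. Beside them stands a C4-C8 bond order of 1.33. H4-N6 has made 40% of its change in bond order; H4-C4 has made 43% of its change in bond order; C8-S1 has made 53% of its change in bond order. At the transition state, H4-C4 and H4-N6 are about equally far along. Along the path the bonds change in one stage, and along the path H4-C4 and H4-N6 change together. The three forming and breaking bonds have made 45% of their change in bond order on average at the transition state, and the blind forecast that the transition state would be central holds: this is a central transition state.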